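`C[C:8](N)=[O:1].C/[N:6]=[CH:3]\N>>C[N:6]1[C:8](C)(N)[O:1][CH:3]1N` is the first reaction. N6-C8 forms and C3-O1 forms. No bond of the two starting molecules breaks outright. C8-O1 drops to a single bond, and C3-N6 drops to a single bond.

`[H]/N=[CH:4]\[N+:12]([O-:10])=[C:2]=C>>[H]/N=[CH:4]\[O:10][N:12]=[C:2]=C` is the second reaction. C4-O10 forms and C4-N12 breaks. One bond is made and one is given up, and C4 is an end of each.

The first reaction has two starting molecules. One is acetamide, `C[C:8](N)=[O:1]`: the carbonyl carbon C8 bears a methyl group, an amino group and the doubly bonded oxygen O1. The other is a formamidine, `C/[N:6]=[CH:3]\N`: C3 bears one hydrogen and an amino group and is doubly bonded to N6, and N6 bears a methyl group.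

The imine nitrogen N6 attaches to the carbonyl carbon C8, and the carbonyl oxygen O1 attaches to the imine carbon C3. Each double bond gives one of its ends to each end of the other. At the transition state the reacting atoms O1, C3, N6 and C8 form a ring of four atoms.

The product `C[N:6]1[C:8](C)(N)[O:1][CH:3]1N` is one molecule with a four-membered ring, in the sequence N6, C8, O1, C3. All ring bonds are drawn single. C8 is a saturated carbon with four single bonds: to its methyl group, its amino group, O1 and N6. C3 keeps its hydrogen and its amino group and is bonded to O1 and N6. N6 keeps its methyl group. The change is a ring closure: the ring is there at the end and was absent at the start, while the carbonyl group and the imine double bond are gone.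

The second reaction has one starting molecule, `[H]/N=[CH:4]\[N+:12]([O-:10])=[C:2]=C`. At its middle stands N12, drawn with a positive charge. N12 bears three things: the oxygen O10, singly bonded and drawn with a negative charge; the carbon C2, doubly bonded to N12 and doubly bonded again to a terminal methylene carbon; and the carbon C4. C4 bears one hydrogen and is doubly bonded to an unlabelled nitrogen that has one hydrogen of its own.

In the product `[H]/N=[CH:4]\[O:10][N:12]=[C:2]=C` the carbon C4 is attached to O10, the neighbour of N12, and is detached from N12. The change is a shift of C4 from nitrogen to oxygen. O10 stands between C4 and N12, the formal charges are gone, and N12 has two neighbours where it had three. The cumulated double bonds from N12 through C2 to the methylene end are drawn the same on both sides, and the imine on C4 is drawn the same too. At the transition state C4, O10 and N12 form a ring of three atoms, and C2 lies outside that ring.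

Read off the drawings, the two reactions share some features. In each, an imine carbon with one hydrogen gets a new bond to an oxygen atom. In each, the atoms that change partners are carbon, nitrogen and oxygen, and some or all of them form a ring at the transition state.

They part in other respects. The first reaction turns two neutral molecules into one and leaves a ring in the product; the second keeps one molecule one, has no ring at either end, and starts from a structure drawn with separated charges. The first reaction makes two bonds and breaks none; the second makes one and breaks one. The first reaction spends two double bonds; in the second every double bond is drawn on both sides.

Counting what goes in, the first reaction starts from two molecules, the second reaction from one; in neither is a hydrogen among the atoms whose bonds form or break.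

All barriers here stand at ωB97M-V/def2-TZVP on geometries from B3LYP-D3(BJ)/def2-SVP in the gas phase; the first reaction's barriers are counted from the separated molecules, the second's from the minimum at the reactant end of the path. Temperature 298.15 K; zero-point and thermal terms from a frequency calculation at B3LYP-D3(BJ)/def2-SVP.

From electronic energy to free energy, the first reaction's barrier in kcal/mol reads 37.4 (electronic energy), 39.7 (zero-point energy added), 38.3 (enthalpy), 53.3 (free energy, harmonic, 1 atm), 51.4 (free energy, low modes after Grimme, 1 M).

The second reaction's barrier in kcal/mol: electronic energy 29.0; with zero-point energy 27.4; enthalpy 27.2; free energy (harmonic, 1 atm) 28.0; free energy (low modes after Grimme, 1 M) 27.8.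

Moving the standard state from 1 atm to 1 M lowers the free-energy barrier by 1.9 kcal/mol at 298.15 K (RT ln 24.46) where two molecules become one saddle point, as in the first reaction, and leaves it as it is where one species goes in, as in the second reaction. The low modes' treatment after Grimme moves the first reaction's barrier by 0.0 and the second's by -0.2 kcal/mol in the last step, apart from the standard state.

Two molecules enter the ring closure and one enters the shift, and going from enthalpy to free energy (harmonic, 1 atm) moves the first reaction's barrier by +15.0 and the second reaction's by +0.8 kcal/mol: the first reaction's step is the higher by 14.2 kcal/mol.

Acetamide and the formamidine are one structure at the saddle point, where N6-C8 forms and C3-O1 forms. The first reaction: translation +10.8, rotation +5.9, vibrations -1.7 kcal/mol: together the step of +15.0 kcal/mol from enthalpy to free energy (harmonic, 1 atm).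

The charge-separated molecule of the shift is still one structure at its saddle point; of the second reaction's step of +0.8 kcal/mol from enthalpy to free energy (harmonic, 1 atm), translation gives 0.0, rotation 0.0, the vibrations +0.8 kcal/mol.

Side by side, translation and rotation, the motion of whole molecules, move the first reaction's barrier by +16.7 and the second reaction's by 0.0 kcal/mol: in the first reaction the vibrations give back a part of what the lost motion costs.

For the ring closure and the shift, the step from enthalpy to free energy is the higher for the reaction from two molecules, as in 100 of 100 pairs of this kind.

Where two molecules must meet, the saddle point has less freedom of motion than the separate molecules; the entropy lost, times the temperature, adds to the free-energy barrier.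

Over all the stages of each reaction, the step that moves the barrier most is the step from enthalpy to free energy (harmonic, 1 atm) in the first reaction (+15.0 kcal/mol) and the step from electronic energy to electronic energy with zero-point energy in the second (-1.6 kcal/mol).

Between the ring closure and the shift, the first reaction's barrier is the higher in both: by 8.4 kcal/mol in electronic energy and by 23.6 kcal/mol in free energy (low modes after Grimme, 1 M), a gap wider by 15.2 kcal/mol.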